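I start with what is drawn. The diene `[CH2:7]=[CH:2]/[CH:3]=[CH:9]/C(F)(F)F` is a chain of four carbons, C9, C3, C2 and C7. The trifluoromethyl group sits on C9. C7 is a methylene end. The dienophile `O=C1C=CC(=O)[C:8](Cl)=[CH:4]1` is a six-membered ring with two carbonyl groups. Its reacting double bond is C8-C4. C8 bears the chlorine and C4 bears a hydrogen. Each of these two carbons is also bonded to a carbonyl carbon.

Now the bonds. C7-C8 forms. C9-C4 forms. C2-C3 rises to a double bond. C7-C2 drops to a single bond. C3-C9 drops to a single bond. C8-C4 drops to a single bond. At the transition state the reacting atoms form a ring of six atoms, and the shape is exo.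

The step drawn here, read from left to right, is a Diels-Alder reaction.

I have one saddle point, so what do I quote as its barrier? How high is it in each kind of energy? How far does it move when the level changes and the geometries stay?

I fix the convention now: the level is ωB97M-V/def2-TZVP//B3LYP-D3(BJ)/def2-SVP in the gas phase and the energies are given in electronic energy, unless something else is named; a barrier is counted from the separated molecules. My anchor is the calculation's value, a 21.8 kcal/mol barrier in electronic energy above the separated molecules at ωB97M-V/def2-TZVP//B3LYP-D3(BJ)/def2-SVP in the gas phase.

I go through the kinds of energy in turn. Zero-point energy comes next, and this step carries a 23.1 kcal/mol barrier in electronic energy with zero-point energy above the separated molecules at ωB97M-V/def2-TZVP//B3LYP-D3(BJ)/def2-SVP in the gas phase. As a shift, going from electronic energy to electronic energy with zero-point energy at B3LYP-D3(BJ)/def2-SVP in the gas phase raises the barrier, counted from the separated molecules, by 1.3 kcal/mol.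

Enthalpy is my next stop. The enthalpy of activation is the heat taken up at constant pressure in going from the separated molecules to the saddle point. For this step I write down a 22.5 kcal/mol barrier in enthalpy above the separated molecules at ωB97M-V/def2-TZVP//B3LYP-D3(BJ)/def2-SVP in the gas phase. As a shift, going from electronic energy to enthalpy at B3LYP-D3(BJ)/def2-SVP in the gas phase moves the barrier, counted from the separated molecules, by 0.7 kcal/mol, which counts as about the same.

Now free energy, with the vibrations kept harmonic. I note a 37.1 kcal/mol barrier in free energy (harmonic, 1 atm) above the separated molecules at ωB97M-V/def2-TZVP//B3LYP-D3(BJ)/def2-SVP in the gas phase. As a shift, going from electronic energy to free energy (harmonic, 1 atm) at B3LYP-D3(BJ)/def2-SVP in the gas phase raises the barrier, counted from the separated molecules, by 15.3 kcal/mol.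

The treatment of low modes is the next switch. I write a 38.0 kcal/mol barrier in free energy (low modes after Grimme, 1 atm) above the separated molecules at ωB97M-V/def2-TZVP//B3LYP-D3(BJ)/def2-SVP in the gas phase. As a shift, going from electronic energy to free energy (low modes after Grimme, 1 atm) at B3LYP-D3(BJ)/def2-SVP in the gas phase raises the barrier, counted from the separated molecules, by 16.2 kcal/mol.

The standard state is the last switch. With harmonic vibrations I have a 35.2 kcal/mol barrier in free energy (harmonic, 1 M) above the separated molecules at ωB97M-V/def2-TZVP//B3LYP-D3(BJ)/def2-SVP in the gas phase. With the low modes treated after Grimme I have a 36.1 kcal/mol barrier in free energy (low modes after Grimme, 1 M) above the separated molecules at ωB97M-V/def2-TZVP//B3LYP-D3(BJ)/def2-SVP in the gas phase.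

That settles the kinds of energy, and I move on to the levels. I keep the geometries and swap the method on top of them. The barrier in electronic energy above the separated molecules in the gas phase, always with the saddle point and the minima on both sides as optimised at B3LYP-D3(BJ)/def2-SVP, comes to 14.3 kcal/mol at B3LYP-D3(BJ)/def2-SVP, 16.7 kcal/mol at M06-2X/6-31G(d), 21.7 kcal/mol at M06-2X/def2-TZVP, 12.4 kcal/mol at PBE0-D3(BJ)/def2-SVP and 21.8 kcal/mol at ωB97M-V/def2-TZVP.

I take the shifts one at a time, each against the level of the geometries. In electronic energy in the gas phase, the change from B3LYP-D3(BJ)/def2-SVP to M06-2X/6-31G(d)//B3LYP-D3(BJ)/def2-SVP raises the barrier, counted from the separated molecules, by 2.4 kcal/mol. I set its partner beside it: in electronic energy in the gas phase, the change from B3LYP-D3(BJ)/def2-SVP to M06-2X/def2-TZVP//B3LYP-D3(BJ)/def2-SVP raises the barrier, counted from the separated molecules, by 7.5 kcal/mol. One shift remains, and I write it down with its own direction: in electronic energy in the gas phase, the change from B3LYP-D3(BJ)/def2-SVP to PBE0-D3(BJ)/def2-SVP//B3LYP-D3(BJ)/def2-SVP lowers the barrier, counted from the separated molecules, by 1.8 kcal/mol.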